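The question is what the step `C[B:7](C)[O:6][CH:2]=[CH2:8].Fc1ccc([CH:1]=[O:5])cc1>>C[B:7](C)[O:5][C@@H:1](c1ccc(F)cc1)[CH2:8][CH:2]=[O:6]` makes and breaks between its labelled atoms, and what the calculation finds for its two sides. In the first molecule on the left, `[CH2:8]=[CH:2][O:6][B:7](C)C`, boron B7 carries two methyl groups and sits on O6, and O6 stands on C2, one end of the carbon-carbon double bond between C2 and C8; C8, the other end, is a bare methylene end. The second molecule, `[O:5]=[CH:1]c1ccc(F)cc1`, is para-fluorobenzaldehyde: its aldehyde carbon C1 has a double bond to O5 and carries one hydrogen and the para-fluorophenyl ring.

The step drawn here, read from left to right, is an aldol addition of a boron enolate to an aldehyde over a ring of six in which boron passes from the enolate's oxygen to the aldehyde's.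

The right side is one molecule, `C[B:7](C)[O:5][C@H:1]([CH2:8][CH:2]=[O:6])c1ccc(F)cc1`. C8-C1 is a new bond, and it joins the methylene end of the enolate to the aldehyde carbon of the second molecule. B7-O5 forms. O6-B7 breaks, and the dimethylboron unit now stands on O5. O5-C1 drops to a single bond. C8-C2 drops to a single bond. C2-O6 rises to a double bond, and C2 with O6 is an aldehyde group in the product. C1 is a stereocentre on the right side, drawn as one enantiomer, with O5, C8, the para-fluorophenyl ring and one hydrogen around it. The chain of the product runs from the boron-bound O5 through C1 and C8 to the aldehyde carbon C2.

Energies, geometries and harmonic frequencies alike come from B3LYP-D3(BJ)/def2-SVP, gas phase; throughout this class two molecules become one; each reaction energy is the difference between the separate, relaxed molecules of the two sides: what the product side has, less what the reactant side has. For this step the calculation gives a reaction energy of -23.4 kcal/mol in electronic energy and of -20.8 kcal/mol with zero-point energy: its correction is +2.6 kcal/mol. The correction is a change in zero-point energy, the energy that every vibration keeps even at absolute zero: two molecules end as one, so free motion has turned into further vibrations, and the product side holds more zero-point energy. Taking every class together, over 30,156 computed steps in which two molecules become one, none larger than 28 non-hydrogen atoms, the corrections have +4.5 kcal/mol as their median, and four in five of them lie from +3.4 kcal/mol to +5.6 kcal/mol; without a class to go by, the rule by the count of molecules gives the estimate: the electronic reaction energy plus 4.5 kcal/mol, with a margin of 1.1 kcal/mol. That margin comes from the classes counted, most of them cycloadditions, and holds less often outside them. In this class by itself 70 steps are counted: a median correction of +4.2 kcal/mol, with four in five from +3.3 kcal/mol to +4.8 kcal/mol; this step's own correction lies under that range. With the class known, add 4.2 kcal/mol to a further step's electronic reaction energy to get the one with zero-point energy, with a margin of 0.9 kcal/mol, that range's farthest reach from its median, which covers at least four in five of the counted steps; it is the correction's spread that the margin measures: how accurate the reaction energy is at this level is another matter. On this step the rule by the count of molecules gives -18.9 kcal/mol against -20.8 kcal/mol computed: 1.9 kcal/mol apart, outside the count's margin of 1.1 kcal/mol. With the class known, -23.4 kcal/mol plus 4.2 kcal/mol comes to -19.2 kcal/mol, which leaves 1.6 kcal/mol to the computed -20.8 kcal/mol, outside the class's margin of 0.9 kcal/mol; on this step the class's rule is the closer of the two.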